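Start with the groups around the reacting atoms in `Oc1c(C)c(C)c(nc1C)N(C(=S)NC(=O)c1ccccc1)[C:2]([O:5][C:6]([CH3:3])(C)C)=[O:7]>>c1cc(C(=O)NC(=S)N(c2c(C)c(C)c(O)c(C)n2)[C:2](=[O:5])[OH:7])ccc1.C[C:6](=[CH2:3])C`. C2 is a carbonyl carbon: it carries O7 as a double-bonded oxygen, O5 as a single-bonded oxygen, and a nitrogen. That nitrogen also bears a pyridine ring, which has three methyl groups and a hydroxyl group on it, and a thiocarbonyl carbon with a benzoylamino group. O5 is joined to C6, the carbon of a tert-butyl group that holds its three methyl groups. C3 is one of those methyl carbons, and H3 is one of its hydrogens.

In kind, the step is a loss of isobutene from a tert-butyl carbamate.

Comparing the two sides of the drawing, O5-C6 breaks, C3-H3 breaks and O7-H3 forms. C2-O7 falls to a single bond, C2-O5 becomes a double bond, and C6-C3 turns into a double bond. H3 sits on C3 in the reactant and on O7 in the product, and the second product is isobutene.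

What does the transition state look like, and how long are the three bonds there? The reactant has O5-C6 measuring 1.47 Å at the path's reactant end and C3-H3 at 1.09 Å in the path's first minimum. The transition state shows 1.40 Å for O7-H3 and 2.23 Å for O5-C6 and 1.25 Å for C3-H3. In the product, the computation gives O7-H3 measuring 0.98 Å at the path's product end.

Next come the bond orders, and the Wiberg bond orders are those of GFN2-xTB. What remains of the two bonds that break? The transition state has O5-C6 with a bond order of 0.17 in the transition structure and C3-H3 with a bond order of 0.54. And what of the new bond to H3? Here the optimised structure shows O7-H3 with a bond order of 0.28. What about the bonds around C2, and the one between C6 and C3? Around the carbonyl carbon, the saddle point has C2-O7 with a bond order of 1.39 and C2-O5 with a bond order of 1.53. Between the two carbons of the isobutene unit, it has C6-C3 with a bond order of 1.38.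

Now the energy. Behind the energies and coordinates stands OrbMol v2, which is a neural network potential. The potential approximates ωB97M-V in def2-TZVPD. Electronic energies were corrected by a small network taught on related steps at the potential's target DFT level. Here, gas-phase free energy (1 atm, 298 K, low modes after Grimme) is meant, measured from the minimum on the reactant side. How high is the barrier for this step? The computation finds a barrier of 36.7 kcal/mol. And where does the step come out? The two sides are separated by an energy of reaction of 10.3 kcal/mol from one end of the path to the other, where the products stay together as one complex. One initial conformer lies behind the barrier. The thermal terms stem from the potential without the correction.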